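`COC(=O)c1cc[c:7]([O:6]/[C:8](C)=[N:4]/C)cc1`

Which bonds change between the labelled atoms of this step, and what barrier does the calculation give for it? The reacting carbon C7 is a carbon of a benzene ring, and the position para to it carries a methyl ester group. C7 bears O6, and O6 links the ring to C8 of an imidate unit. C8 carries a methyl group and is double-bonded to N4, which carries a methyl group of its own. The reaction as drawn is `COC(=O)c1cc[c:7]([O:6]/[C:8](C)=[N:4]/C)cc1>>COC(=O)c1cc[c:7]([N:4](C)[C:8](C)=[O:6])cc1`. The step drawn here, read from left to right, is a Chapman rearrangement.

The reactant is one molecule, an aryl imidate, and the product is a tertiary amide. Both sides hold the same atoms, so the step is an isomerisation, and neither structure carries a formal charge. All the changes lie among the four atoms C7, O6, C8 and N4. One bond forms and one breaks: C7-N4 forms and C7-O6 breaks. The aryl ring is therefore on O6 on the left of the arrow and on N4 on the right. The two bonds at C8 change in the opposite sense: O6-C8 rises to a double bond, and C8-N4 drops to a single bond. No bond to hydrogen changes. The methyl groups stay on C8 and N4, and the methyl ester group keeps all its bonds. New in the product is the amide unit: N4 now bears the ring, its methyl group and C8, while C8 bears its methyl group and O6 as a carbonyl oxygen.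

Barriers from the reactant at its lowest located minimum, in electronic energy, in the gas phase, on geometries optimised at B3LYP-D3(BJ)/def2-SVP. The barrier of this step: 37.4 kcal/mol at B3LYP-D3(BJ)/def2-SVP; 37.2 kcal/mol at B3LYP-D3(BJ)/def2-TZVP; the move, -0.2 kcal/mol. In its class, 102 steps computed alike, the same change comes to -0.5 kcal/mol in the median and to between -1.8 kcal/mol and +0.1 kcal/mol in eight of ten: this step lies inside that span. The class's median move, -0.5 kcal/mol, is small: what counts on a next step of this class computed alike is the allowance: the barrier at B3LYP-D3(BJ)/def2-SVP with the median added came within 1.3 kcal/mol of the barrier at B3LYP-D3(BJ)/def2-TZVP in eight of ten or more of these steps. This step's own sum, 36.9 kcal/mol, misses its barrier at B3LYP-D3(BJ)/def2-TZVP by 0.3 kcal/mol: within the allowance.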